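Question: in the reaction `FC(F)(F)[C:8](=[CH2:4])/[CH:5]=[CH:2]\[CH3:6]>>FC(F)(F)/[C:8]([CH3:4])=[CH:5]/[CH:2]=[CH2:6]`, which bonds are made and broken, and how high is the barrier of the step?

The bond H6-C4 forms and the bond H6-C6 breaks, and these are the two bonds made or broken as drawn. The reactant `FC(F)(F)[C:8](=[CH2:4])/[CH:5]=[CH:2]\[CH3:6]` is best read along its carbon chain: C4, C8, C5, C2, C6. C4 is a methylene end, doubly bonded to C8. C8 carries the trifluoromethyl group and is singly bonded to C5. C5 is doubly bonded to C2, and C2 is singly bonded to C6, the methyl carbon that holds H6. C6 and C8 stand cis across the double bond between C2 and C5. So the hydrogen H6 leaves one end of the five-carbon chain and arrives at the other end.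

Taking H6 away from C6 leaves that carbon with two hydrogens, and placing H6 on C4 gives that carbon three. The two ends trade roles: C6 becomes a methylene end, and C4 becomes a methyl carbon. Each carbon keeps four bonds, and that requires the double bonds to change place. C6-C2 rises to a double bond. C5-C8 rises to a double bond. C2-C5 drops to a single bond. C8-C4 drops to a single bond.

The product `FC(F)(F)/[C:8]([CH3:4])=[CH:5]/[CH:2]=[CH2:6]` is again a diene, now read from C6: the methylene end C6 is doubly bonded to C2, C2 is singly bonded to C5, and C5 is doubly bonded to C8. C8 still carries the trifluoromethyl group, which stands trans to C2 across the double bond between C5 and C8, with the methyl carbon C4 cis to C2. The carbon skeleton is the same in both structures, and both structures are neutral as drawn. The question of height belongs to the saddle point between these two structures.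

No structure was relaxed in a solvent: each number there rests on single points at the gas-phase geometries and is set against the gas phase; energies are electronic, at B3LYP-D3(BJ)/def2-SVP, the barrier counted from the minimum at the reactant end of the path; 0.5 kcal/mol or less counts as about the same. For the passage of H6 from C6 to C4 the calculation gives a barrier of 33.1 kcal/mol in the gas phase. Acetonitrile lowers the barrier by 0.2 kcal/mol in the conductor-like model and lowers it by 0.5 kcal/mol in SMD: both count as about the same as in the gas phase. Toluene lowers the barrier by 0.1 kcal/mol in the conductor-like model and lowers it by 0.3 kcal/mol in SMD: both count as about the same as in the gas phase. Acetonitrile and toluene leave the barrier about where the other does, 0.1 kcal/mol apart, both in the conductor-like model. Charges are IAO charges. The named atoms are the chain carbons C2, C4, C5, C6 and C8 and the hydrogen H6, and at them H6-C4 forms, H6-C6 breaks, C6-C2 rises to a double bond, C5-C8 rises to a double bond, C2-C5 drops to a single bond and C8-C4 drops to a single bond. The named atoms bear about as much charge, whatever its sign, at the transition state as at the reactant end of the path. Of every 100 steps computed alike whose named atoms bear about as much charge, signs aside, at the transition state, acetonitrile in the conductor-like model lowers the barrier in 54, leaves it about the same in 33 and raises it in 13: this step is one of the 33 with about the same barrier; in SMD acetonitrile leaves this step's barrier about the same.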